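`C/[N+:9]([O-:3])=[CH:4]/C1CC1.N#CC[C:2]#[CH:6]>>C[N:9]1[O:3][CH:6]=[C:2](CC#N)[C@@H:4]1C1CC1`

`C=C/[CH:4]=[N+:9](/C)[O-:3].N#CC[C:2]#[CH:6]>>C=C[C@H:4]1[N:9](C)[O:3][CH:6]=[C:2]1CC#N`

The two reactions drawn here belong to one class: read from left to right, each is a 1,3-dipolar cycloaddition of a nitrone to an alkyne.

A single group separates the two structures: on C4 of the nitrone, the cyclopropyl member carries a three-membered carbon ring, joined through one of its ring carbons, and the vinyl member carries a carbon-carbon double bond, joined through its inner carbon. Everything else in the drawings is common to both. Each nitrone has a carbon-nitrogen double bond, C4-N9, with a methyl group and O3 on N9; the formal charges are plus on N9 and minus on O3, and C4 has one hydrogen besides the varied group. The partner in both members is one alkyne with a terminal triple bond, C2-C6: C6 bears hydrogen and C2 bears a cyanomethyl group. Two bonds form, C4-C2 and O3-C6, and no bond breaks in the drawing. C4-N9 drops to a single bond, and C2-C6 is a double bond in the product. The varied group stands directly on a reacting atom, C4, one end of the new bond C4-C2. Each product is a neutral five-membered ring of N9, O3, C6, C2 and C4, and the varied group remains on C4.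

No lower barrier is named where the two lie within 1.0 kcal/mol; each structure is the one optimised at B3LYP-D3(BJ)/def2-SVP, whatever the level of its energy; both members' barriers are counted from the separated molecules; every barrier below is an electronic energy in the gas phase. The cyclopropyl member comes to a barrier of 5.9 kcal/mol at B3LYP-D3(BJ)/def2-SVP, the vinyl member to one of 7.7 kcal/mol: the two lie 1.8 kcal/mol apart, and the cyclopropyl member has the lower barrier. At ωB97M-V/def2-TZVP, the cyclopropyl member has a barrier of 10.5 kcal/mol and the vinyl member one of 11.5 kcal/mol: 1.0 kcal/mol apart, and so too close to call. The cyclopropyl member's barrier moves by +4.6 kcal/mol from B3LYP-D3(BJ)/def2-SVP to ωB97M-V/def2-TZVP, the vinyl member's by +3.8 kcal/mol; the gap between the two, counted as the vinyl member's barrier less the cyclopropyl member's, changes from +1.8 kcal/mol to +1.0 kcal/mol, by 0.8 kcal/mol. For the 258 pairs counted in this class, which 264 reactions make up, 4.9 kcal/mol is the median size of a barrier's move and 0.5 kcal/mol that of a gap's; eight of ten gaps move by 1.0 kcal/mol or less; counted over the 180 pairs whose gap is called at B3LYP-D3(BJ)/def2-SVP: the same order at ωB97M-V/def2-TZVP in 148, the other order in 1, too close to call in 31; the count holds this pair too. When a further pair of the class is taken up, take the gap at B3LYP-D3(BJ)/def2-SVP as the estimate of the gap at ωB97M-V/def2-TZVP, usually to within 1.0 kcal/mol; against a gap's 0.5 kcal/mol, a barrier's own median move is 4.9 kcal/mol: twice as much or more; these numbers are on the change of level alone, not on how true either level is. Worked on this pair: a move of 0.8 kcal/mol, within the 1.0 kcal/mol that eight of ten keep; the cyclopropyl member has the lower barrier at B3LYP-D3(BJ)/def2-SVP; at ωB97M-V/def2-TZVP the two are too close to call.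

How often such an estimate holds was counted on some computed cases of the class; for further cases it may hold less often.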